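In `COC(=O)[C:2]1=[CH:1]CCC[C@H:6]1[N:5]=[N+:3]=[N-:8]>>COC(=O)[C:2]1=[CH:6]CCC[C@@H:1]1[N:8]=[N+:3]=[N-:5]`, the bond to be made is N8-C1 and the bond to be broken is N5-C6. As drawn, from left to right, this step is a [3,3]-sigmatropic shift of an allylic azide (Winstein rearrangement). The two sides of this step are mirror images of one molecule, which a drawing without stereo marks does not show: the step is degenerate. The reactant is a cyclohexene ring of six carbons, with its double bond between C2 and C1. C2 bears the methyl ester group, and C1 bears one hydrogen. C6, bonded to C2, bears one hydrogen and the azide group, and it is the stereocentre drawn in the reactant. Three methylene groups join C6 to C1. The azide chain runs N5, N3, N8: N5 is bonded to C6, N3 in the middle carries the formal positive charge, and the terminal N8 carries the formal negative charge. In the product, the chain is attached through N8 to C1, and the terminal N5 carries the formal negative charge. C2-C1 drops to a single bond and C6-C2 rises to a double bond. C1 now bears one hydrogen and the azide group, and it is the stereocentre drawn in the product. One level serves throughout, B3LYP-D3(BJ)/def2-SVP, and the energies are electronic; every barrier is taken from the reactant at its lowest located minimum; a solvent model enters by single points alone, on the geometries optimised in the gas phase. This step's barrier is 25.3 kcal/mol in the gas phase and 24.1 kcal/mol in a conductor-like polarizable continuum model of toluene; the shift with the change of medium is -1.2 kcal/mol. In the class as counted, 140 steps, a median shift of -0.9 kcal/mol is found, and a span of -1.4 kcal/mol to -0.4 kcal/mol for eight of ten; this step is not one of the counted; it lies within that span; most steps with a note of their own were left out of such counts, and so was this one. When a further step of the class is taken up, take 0.9 kcal/mol off the value in the gas phase, and the result estimates that step's barrier in the conductor-like model of toluene, in most cases within 0.5 kcal/mol, the span's greatest distance from the median; the margin takes up the spread of the shift: how near a continuum model comes to a real solvent is another matter; more than half of the median shift is margin here (0.5 kcal/mol of 0.9 kcal/mol): the direction carries to a further step, the size much less so. This step's barrier by the rule is 25.3 kcal/mol less 0.9 kcal/mol, which is 24.4 kcal/mol; computed in the conductor-like model of toluene, the barrier is 24.1 kcal/mol, and that leaves 0.3 kcal/mol, inside the margin; had nothing been taken off, 1.2 kcal/mol would lie between the two.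

How often such an estimate holds was counted on some computed cases of the class; for further cases it may hold less often.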